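`N1(CCCCC1)C(c1cc(ccc1)NC(c1ccc(cc1O)NC([CH:8]=[CH2:3])=O)=O)=O.c1(ccc(cc1)F)[C:4]#[N+:6][O-:1]`

C3-C4 and C8-O1 are the bonds that have to be made in `N1(CCCCC1)C(c1cc(ccc1)NC(c1ccc(cc1O)NC([CH:8]=[CH2:3])=O)=O)=O.c1(ccc(cc1)F)[C:4]#[N+:6][O-:1]>>c1c([C:4]2[CH2:3][C@@H:8](C(Nc3ccc(c(O)c3)C(=O)Nc3cccc(C(=O)N4CCCCC4)c3)=O)[O:1][N:6]=2)ccc(F)c1`. No bond is drawn as breaking. C3-C8 turns into a single bond and C4-N6 drops to a double bond, while N6-O1 is drawn single on both sides. This is a cycloaddition of a nitrile oxide to a terminal alkene. The product carries a new five-membered ring.

What stands on the reacting atoms? C3 is a methylene end, bonded to C8 and to hydrogens. C8 bears the amide carbonyl group, which ties the alkene through nitrogen to the hydroxyl-bearing aryl ring. C4 bears the fluorophenyl ring. In the reactant, N6 carries a formal positive charge and O1 a formal negative one. Behind the energies and structures stands a neural network potential, OrbMol v2. The potential imitates ωB97M-V with def2-TZVPD. A small network taught on like steps at the potential's target DFT level corrected geometries and energies alike.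

The drawing leaves the essential matters open. Does the transition state hold both new bonds, and how much of each? Which pair of atoms is nearer? The transition state has lengths of 2.12 Å for C3-C4 and 2.28 Å for C8-O1. And the finished ring? There the calculation finds a C3-C4 distance of 1.51 Å at the product end of the path and a C8-O1 distance of 1.43 Å at the product end of the path.

Is a length enough, or does a second measure help? To pin the terms down, bond orders (Wiberg) and charges stem from GFN2-xTB. At the new bonds the computation returns a bond order of 0.29 for C3-C4 in the transition state and a bond order of 0.18 for C8-O1. What of the bonds inside the reactants, whose drawn form tells so little here? The same picture has a bond order of 1.64 for C3-C8 at the saddle, a bond order of 2.06 for C4-N6 and a bond order of 1.38 for N6-O1.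

Geometry says nothing of cost, so two energies remain to be known. How high is the transition state, and where does the step finish? Counting starts at the separated molecules, with gas-phase electronic energy. The step has a barrier of 9.8 kcal/mol. Its balance is a reaction energy of -52.7 kcal/mol between the isolated, relaxed molecules of both sides. A single starting conformer stands behind the barrier. A hydrogen bond that is not drawn joins a hydrogen on nitrogen to O1 at the start and at the end.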